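`CC(=O)O[C:3]1=[CH:9][S:7][C:6](C)(C)[CH:8]=[CH:2]1`

What happens when the S7-C6 bond of this sulfur ring breaks, and how high is the climb?

Let us start from the drawing. The ring as drawn has six atoms, one of them sulfur. C6 carries two methyl groups and is bonded to S7 and C8. C3 carries the acetoxy group and is bonded to C9 and C2. C9, C8 and C2 each bear one hydrogen. Here is the step as drawn: `CC(=O)O[C:3]1=[CH:9][S:7][C:6](C)(C)[CH:8]=[CH:2]1>>CC(=O)O/[C:3]([CH:9]=[S:7])=[CH:2]/[CH:8]=[C:6](C)C`. As drawn, from left to right, this step is a six-electron ring opening of a 2H-thiopyran, in which the bond from sulfur to the saturated ring carbon breaks, to an open-chain thiocarbonyl compound with a cis middle double bond.

Now read the two sides against each other. S7-C6 breaks. S7-C9, C6-C8 and C2-C3 each rise to a double bond, while C8-C2 and C3-C9 each drop to a single bond.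

Before any numbers, here is how a forecaster reasoned from these structures alone. The forecaster reasoned that no bond formed here, so it expected one continuous stage through a single transition state. The forecaster argued that a carbon-sulfur double bond was a poor bond beside the single bond it replaced. It expected the open chain to lie well above the closed ring. The two methyl groups on C6 should partly offset this by making the new alkene trisubstituted. The forecaster thought that large and polarizable sulfur would keep the transition state from being prohibitively high. It concluded that the opening should cost energy and put a figure on the barrier from that balance. With the open chain above the ring, the transition state should resemble the open chain. The forecaster pictured S7-C6 already long and the thiocarbonyl end largely formed at that point, which would make the transition state late.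

Now we turn to the calculation. What follows is electronic energy at B3LYP-D3(BJ)/def2-SVP in the gas phase, with each barrier counted from the minimum at the reactant end of the path, wherever nothing else is named. The bond orders are of Wiberg's kind, in the IAO basis. The bond to watch is S7-C6. Once 2% of the stretch of the path in which the bonds change lies behind, the electronic energy at B3LYP-D3(BJ)/def2-SVP in the gas phase has come to 5.1 kcal/mol above the minimum at the reactant end of the path; S7-C6 measures 2.01 Å (bond order 0.89).

Where does the transition state lie? The transition state lies at 69% of the stretch of the path in which the bonds change. The blind forecast that the transition state would be late holds: judged by how far the bond change has come at the transition state, 73% (under 40% early, over 60% late), the transition state is late; the per cent of the stretch says where it lies on the way, which is another measure.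

How high is the climb to it? The calculation gives a 30.7 kcal/mol barrier at ωB97M-V/def2-TZVP//B3LYP-D3(BJ)/def2-SVP in the gas phase, in electronic energy, above the minimum at the reactant end of the path. The path's own figure is a 22.3 kcal/mol barrier at B3LYP-D3(BJ)/def2-SVP in the gas phase, in electronic energy, above the minimum at the reactant end of the path. The blind forecast of 28.0 kcal/mol for the barrier in electronic energy above the minimum at the reactant end of the path at B3LYP-D3(BJ)/def2-SVP in the gas phase came out 5.7 kcal/mol too high.

And the shape of the path? The blind forecast that the path would run in one stage holds: the path runs in one stage.

Return to S7-C6 once more. Once 100% of the stretch of the path in which the bonds change lies behind, the electronic energy at B3LYP-D3(BJ)/def2-SVP in the gas phase has come to 20.5 kcal/mol above the minimum at the reactant end of the path; S7-C6 measures 2.91 Å (bond order 0.09).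

The point at 100% of that stretch is not the path's end: its energy stands 3.6 kcal/mol above the minimum at the product end of the path. The whole step comes with a reaction energy of 16.9 kcal/mol at B3LYP-D3(BJ)/def2-SVP in the gas phase, in electronic energy, between the minima at the two ends of the path.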